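Begin with what the drawing shows. The reactant `C=[C:3]1[N-:6][N@H+:9]1[CH2:2]C` is a ring of three atoms: the carbon C3, which carries a methylene group outside the ring through a double bond, and the two nitrogens N6 and N9. N6 bears a formal negative charge and has no substituent outside the ring. N9 bears a formal positive charge, a hydrogen and an ethyl group, and the ethyl group is attached through C2. The product `C=[C:3]1[N:6]([CH2:2]C)[NH:9]1` has the same ring and the same methylene group, but the formal charges are gone. The ethyl group now stands on N6, and N9 keeps its hydrogen. So the drawings demand two events: C2-N9 breaks and C2-N6 forms. The carbon C2 moves from one ring nitrogen to its neighbour.

What can be said of the saddle point before this case is treated by itself? That calls for a set of related reactions, and the sceptic asks at once what relates them and how many were counted. The class is defined by the bonds that form, break and change their bond order (C2-N6 forms, C2-N9 breaks, and N6-C3 changes its bond order), by one reactant molecule and by the RGD1 data set, computed anew at B3LYP-D3(BJ)/def2-SVP; nothing else is shared by rule. The numbers of the class are counted over 38 of the reactions of this class from the RGD1 data set that we have computed anew, each with a path of our own that joins its two ends.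

How long are the two bonds to the migrating carbon at such saddle points? The count over that set yields a median C2-N6 length of 1.72 Å at the transition states of the class and a median C2-N9 length of 1.75 Å. What does this say for the ethyl shift at hand? For the new bond, the class card's estimate of 1.72 Å for C2-N6 at the transition state, made without this reaction, came out 0.35 Å too short. For the old one, the class card's estimate of 1.74 Å for C2-N9 at the transition state, made without this reaction, came out 0.27 Å too short. In the optimised saddle point itself, C2-N6 at the transition state, 2.07 Å, is longer than C2-N9, 2.01 Å. Lengths alone do not tell how far a bond has changed, so a second measure is needed: by bond order is meant the Wiberg bond order in the IAO basis, at B3LYP-D3(BJ)/def2-SVP. On that measure, at the transition state, C2-N6 is less advanced than C2-N9, and the saddle point is central.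

Now the energies, and with them the question of what exactly is being counted. The convention is this: unless something else is named, an energy here is an electronic energy at ωB97M-V/def2-TZVP on geometries from B3LYP-D3(BJ)/def2-SVP in the gas phase, and a barrier is counted from the minimum at the reactant end of the path. Where does the set lie? Its anchor is a median barrier of the class of 57.8 kcal/mol in electronic energy above the minimum at the reactant end of the path. How wide is the spread around it? One end of the spread is marked by a 10th-percentile barrier of the class of 24.8 kcal/mol. The other end is marked by a 90th-percentile barrier of the class of 72.7 kcal/mol. The reaction energies of the set have a median reaction energy of the class of 20.4 kcal/mol in electronic energy.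

How good is a forecast drawn from such a spread? The test is to hide a reaction and predict it from the rest, which leaves a mean absolute error of 16.0 kcal/mol for the card's own estimate of the barrier in electronic energy (the median of the other members), each member left out in turn. And for the ethyl shift on this ring? Here the class card's estimate of 57.2 kcal/mol for the barrier in electronic energy above the minimum at the reactant end of the path at ωB97M-V/def2-TZVP//B3LYP-D3(BJ)/def2-SVP in the gas phase, made without this reaction, came out 4.1 kcal/mol too low.

What remains is this reaction's own path. Between its end points the calculation finds a reaction energy of -13.5 kcal/mol in electronic energy between the minima at the two ends of the path at ωB97M-V/def2-TZVP//B3LYP-D3(BJ)/def2-SVP in the gas phase. The climb to the saddle point comes out as a barrier of 61.3 kcal/mol in electronic energy above the minimum at the reactant end of the path at ωB97M-V/def2-TZVP//B3LYP-D3(BJ)/def2-SVP in the gas phase.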